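Start with what is drawn. The reactant `CC(C)(C)O/[CH:7]=[CH:4]\[O:1][CH2:5][CH:3]=[CH2:8]` is an allyl vinyl ether. O1 links the allyl methylene C5 to the vinyl carbon C4, and C4 is double-bonded to C7. C7 carries the tert-butoxy group, the only substituent on the reacting atoms apart from hydrogen. On the allyl side, C5 is bonded to C3, and C3 is double-bonded to the terminal methylene C8. The product `CC(C)(C)O[C@@H:7]([CH2:8][CH:3]=[CH2:5])[CH:4]=[O:1]` is an aldehyde with the tert-butoxy group on the carbon next to the carbonyl and an allyl chain on that same carbon.

Reading one structure against the other gives the bond changes. C7-C8 forms. O1-C5 breaks. C4-O1 rises to a double bond and C7-C4 drops to a single bond. C5-C3 rises to a double bond and C3-C8 drops to a single bond. The reacting atoms make a ring of six at the transition state, and its shape is a chair.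

What would one expect from the structures alone? The forecaster reasoned that the alkoxy group on C7 should steady the vinyl fragment as O1-C5 loosens. It reasoned that this should bring the barrier somewhat below that of a plain allyl vinyl ether. The same support was expected to let the carbon-oxygen bond stretch before the carbon-carbon bond closes. The forecaster thought the tert-butyl group itself would matter little for the barrier. The forecaster judged that gaining a carbonyl should make the step release energy, and it guessed a central transition state. The forecaster pictured a smooth pericyclic shift that would run in one stage with no intermediate.

Now to the computed path, with two conventions stated at the outset: barriers are counted from the minimum at the reactant end of the path; unless something else is named they are given in electronic energy, in the gas phase, at B3LYP-D3(BJ)/def2-SVP. Also, bond orders are Wiberg bond orders in the IAO basis and charges are IAO charges.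

The thing to look at on the way up is the pair of bonds at the two ends of the six-atom ring. 25% into the stretch of the path in which the bonds change, the electronic energy at B3LYP-D3(BJ)/def2-SVP in the gas phase stands at 21.4 kcal/mol above the minimum at the reactant end of the path; C7-C8 is 2.60 Å long (bond order 0.14), O1-C5 is 1.84 Å long (0.57).

How high is the top? The path crests at a barrier of 23.4 kcal/mol in electronic energy above the minimum at the reactant end of the path at B3LYP-D3(BJ)/def2-SVP in the gas phase. A single-point energy on the same geometries yields a barrier of 29.8 kcal/mol in electronic energy above the minimum at the reactant end of the path at ωB97M-V/def2-TZVP//B3LYP-D3(BJ)/def2-SVP in the gas phase. On the height, the blind forecast of 25.0 kcal/mol for the barrier in electronic energy above the minimum at the reactant end of the path at B3LYP-D3(BJ)/def2-SVP in the gas phase was 1.6 kcal/mol too high, which counts as a hit.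

Where does that top lie along the bond changes? The transition state comes at 38% of the stretch of the path in which the bonds change. As to its place, the blind forecast that the transition state would be central holds: judged by how far the bond changes have come, the transition state is central.

Beyond the top, the same two bonds are worth another look, now on the product side. 77% into the stretch of the path in which the bonds change, the electronic energy at B3LYP-D3(BJ)/def2-SVP in the gas phase stands at 10.5 kcal/mol above the minimum at the reactant end of the path; C7-C8 is 1.97 Å long (bond order 0.68), O1-C5 is 2.41 Å long (0.07).

Which of the two bonds moves on which part of the path? In the calculation, O1-C5 is half changed at 31% of the stretch of the path in which the bonds change, and C7-C8 is half changed at 60% of that stretch. Concerning the sequence, the blind forecast that O1-C5 would change before C7-C8 along the path holds: along the path O1-C5 changes before C7-C8.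

That leaves the number of stages. The forecast that the path would run in one stage holds: the path has a single stage.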